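The reaction as drawn, `COC(=O)[C@@H]1[C@@H](OC)[C@@H:2]2[C:1](=O)[O:3][C@H:5]1[CH:7]=[CH:6]2>>O=[C:1]=[O:3].COC(=O)[C@@H]1[C@@H](OC)[CH:2]=[CH:6][CH:7]=[CH:5]1`, has a methoxy group on the ring carbon bonded to C2 and a methyl ester group on the ring carbon bonded to C5.

The step drawn here, read from left to right, is a retro-Diels-Alder loss of carbon dioxide from the bicyclic adduct of a 2-pyrone and an alkene.

What is the reactant? It is `COC(=O)[C@@H]1[C@@H](OC)[C@H:2]2[CH:6]=[CH:7][C@@H:5]1[O:3][C:1]2=O`, with two bridgehead carbons, C2 and C5, each bearing one hydrogen. Three bridges of two atoms each join them. One is the ring ester link: C1 is bonded to C2 and carries a carbonyl oxygen, and O3 is bonded to C5. One is the carbon-carbon double bond between C6 and C7, with C6 bonded to C2 and C7 bonded to C5. The third is the pair of carbons that carry the methoxy and ester groups.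

What stands on the right? There are two molecules. One is carbon dioxide, `O=[C:1]=[O:3]`, built from C1, O3 and the carbonyl oxygen. The other is `COC(=O)[C@H]1C=CC=C[C@@H]1OC`, a ring of six carbons with two double bonds, its two saturated carbons bearing the methoxy and ester groups.

Which bonds are gone? C2-C1 breaks, and C5-O3 breaks.

Which bonds are new? No atom pair is bonded on the right that was unbonded on the left. The change lies in the bond orders as drawn. O3-C1 rises to a double bond. C2-C6 rises to a double bond, C7-C5 rises to a double bond, and C6-C7 drops to a single bond. C2 and C5 are the two ends of the diene unit on the right, and each is bonded to a carbon bearing a side group.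

Electronic energies in the gas phase are used throughout; both levels are run on one set of geometries, from B3LYP-D3(BJ)/def2-SVP; by reaction energy is meant the difference between the separate, relaxed molecules of the two sides.

At B3LYP-D3(BJ)/def2-SVP this step's reaction energy is -2.1 kcal/mol; at B3LYP-D3(BJ)/def2-TZVP it is -8.9 kcal/mol: the reaction energy shifts by -6.8 kcal/mol.

Within the class, over 384 counted steps, the shift has its median at -6.7 kcal/mol; -7.5 kcal/mol to -6.2 kcal/mol holds eight of ten; this step is among those counted and lies inside that span.

Given a further step of the class, its reaction energy at B3LYP-D3(BJ)/def2-SVP less 6.7 kcal/mol stands for the one at B3LYP-D3(BJ)/def2-TZVP, usually to within 0.8 kcal/mol, as far as that span reaches from the median; the margin is on the shift between the two levels alone, not on how accurate either level is.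

This step by the rule: -2.1 kcal/mol less 6.7 kcal/mol comes to -8.8 kcal/mol, against -8.9 kcal/mol at B3LYP-D3(BJ)/def2-TZVP; the two values lie 0.1 kcal/mol apart, inside the margin.

How often such an estimate holds was counted on some computed cases of the class; for further cases it may hold less often.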